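Bonds to make in `O=[C:8]=[C:1](Cl)Cl.c1coc([C:6]#[CH:9])c1>>O=[C:8]1[C:1](Cl)(Cl)[CH:9]=[C:6]1c1ccco1`: C1-C9 and C8-C6. Nothing breaks outright as drawn. C1-C8 drops to a single bond, and C6-C9 is drawn triple on the left and double on the right. Reading the partners off: in `O=[C:8]=[C:1](Cl)Cl`, C1 carries both chlorines and C8 carries the oxygen; in `[CH:9]#[C:6]c1ccco1`, C6 carries the furan ring and C9 is the end carbon with its hydrogen. So C1 joins C9, and C8 joins C6. The product `O=C1C(c2ccco2)=CC1(Cl)Cl` has a four-membered ring, with the furan ring as a substituent on it.

The step drawn here, read from left to right, is a [2+2] cycloaddition of a ketene with an alkyne to a cyclobutenone.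

The saddle point and the minima on both sides were optimised at B3LYP-D3(BJ)/def2-SVP; every other level here is a single point on those geometries. Open questions for later me: how high is the barrier at each level? What does the reaction energy come to at each? How far does each barrier sit from the value at the geometry's own level?

Unless something else is named, barriers are counted from the separated molecules and given in electronic energy, in the gas phase, at B3LYP-D3(BJ)/def2-SVP. The starting value, at the geometry's own level, is a barrier of 15.3 kcal/mol at B3LYP-D3(BJ)/def2-SVP in the gas phase, in electronic energy, above the separated molecules. Now the single points, one functional after another. First comes a barrier of 22.0 kcal/mol at B3LYP/def2-SVP//B3LYP-D3(BJ)/def2-SVP in the gas phase, in electronic energy, above the separated molecules. Next on the list is a barrier of 18.1 kcal/mol at B3LYP-D3(BJ)/def2-TZVP//B3LYP-D3(BJ)/def2-SVP in the gas phase, in electronic energy, above the separated molecules. The third single point gives a barrier of 14.4 kcal/mol at PBE0-D3(BJ)/def2-TZVP//B3LYP-D3(BJ)/def2-SVP in the gas phase, in electronic energy, above the separated molecules. The fourth gives a barrier of 20.5 kcal/mol at M06-2X/6-311+G(d,p)//B3LYP-D3(BJ)/def2-SVP in the gas phase, in electronic energy, above the separated molecules. The calculation closes the series with a barrier of 21.8 kcal/mol at ωB97M-V/def2-TZVP//B3LYP-D3(BJ)/def2-SVP in the gas phase, in electronic energy, above the separated molecules.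

Now the product end of the step, in the same order. The geometry's own level has a -60.9 kcal/mol reaction energy at B3LYP-D3(BJ)/def2-SVP in the gas phase, in electronic energy, between the separate, relaxed molecules of the two sides. Then comes a -55.1 kcal/mol reaction energy at B3LYP/def2-SVP//B3LYP-D3(BJ)/def2-SVP in the gas phase, in electronic energy, between the separate, relaxed molecules of the two sides. Beside it stands a -54.2 kcal/mol reaction energy at B3LYP-D3(BJ)/def2-TZVP//B3LYP-D3(BJ)/def2-SVP in the gas phase, in electronic energy, between the separate, relaxed molecules of the two sides. The third entry is a -63.9 kcal/mol reaction energy at PBE0-D3(BJ)/def2-TZVP//B3LYP-D3(BJ)/def2-SVP in the gas phase, in electronic energy, between the separate, relaxed molecules of the two sides. The fourth is a -58.3 kcal/mol reaction energy at M06-2X/6-311+G(d,p)//B3LYP-D3(BJ)/def2-SVP in the gas phase, in electronic energy, between the separate, relaxed molecules of the two sides. The series ends on a -58.0 kcal/mol reaction energy at ωB97M-V/def2-TZVP//B3LYP-D3(BJ)/def2-SVP in the gas phase, in electronic energy, between the separate, relaxed molecules of the two sides.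

Back to the barrier, each single point set against the geometry's own level, order unchanged. To begin, from B3LYP-D3(BJ)/def2-SVP to B3LYP/def2-SVP//B3LYP-D3(BJ)/def2-SVP the barrier, counted from the separated molecules, rises by 6.7 kcal/mol; both barriers are in electronic energy in the gas phase. For the second pair, from B3LYP-D3(BJ)/def2-SVP to B3LYP-D3(BJ)/def2-TZVP//B3LYP-D3(BJ)/def2-SVP the barrier, counted from the separated molecules, rises by 2.8 kcal/mol; both barriers are in electronic energy in the gas phase. On to the third: from B3LYP-D3(BJ)/def2-SVP to PBE0-D3(BJ)/def2-TZVP//B3LYP-D3(BJ)/def2-SVP the barrier, counted from the separated molecules, moves by 0.9 kcal/mol: the two values count as about the same; both barriers are in electronic energy in the gas phase. For the fourth pair, from B3LYP-D3(BJ)/def2-SVP to M06-2X/6-311+G(d,p)//B3LYP-D3(BJ)/def2-SVP the barrier, counted from the separated molecules, rises by 5.2 kcal/mol; both barriers are in electronic energy in the gas phase. And to finish the series, from B3LYP-D3(BJ)/def2-SVP to ωB97M-V/def2-TZVP//B3LYP-D3(BJ)/def2-SVP the barrier, counted from the separated molecules, rises by 6.5 kcal/mol; both barriers are in electronic energy in the gas phase.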